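In `O=[C:8]=[C:7](Cl)Cl.C[C:1]#[C:5]c1ccco1>>C[C:1]1=[C:5](c2ccco2)[C:8](=O)[C:7]1(Cl)Cl`, two bonds have to be made, C7-C1 and C8-C5, and no bond is lost outright. C7-C8 drops to a single bond and C5-C1 drops to a double bond. C7 carries the two chlorine atoms and C8 bears the oxygen; on the alkyne, C1 carries the methyl group and C5 the furan ring. C7 is joined to C1 and C8 to C5. The product as drawn therefore holds a four-membered carbon ring, with the methyl group and the furan ring on its double bond. As drawn, from left to right, this step is a [2+2] cycloaddition of a ketene with an alkyne to a cyclobutenone.

The saddle point of this step and the minima on both sides were optimised at B3LYP-D3(BJ)/def2-SVP in the gas phase; each other level enters as a single-point energy on those same geometries. What happens to the barrier when only the basis set is exchanged? What happens when the density functional is exchanged and the basis set stays? And what happens with both exchanged at once? How high does the barrier then stand at each level, and what reaction energy goes with each?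

Unless the sentence names something else, read every energy as electronic energy at B3LYP-D3(BJ)/def2-SVP in the gas phase and every barrier as measured from the separated molecules. The basis set is the one difference in the first case: with B3LYP-D3(BJ)/def2-SVP as the reference, B3LYP-D3(BJ)/def2-TZVP//B3LYP-D3(BJ)/def2-SVP gives a barrier, counted from the separated molecules, that is 2.2 kcal/mol higher, in electronic energy in the gas phase. The second case keeps the basis set of the geometry and exchanges the density functional: with B3LYP-D3(BJ)/def2-SVP as the reference, ωB97X-D/def2-SVP//B3LYP-D3(BJ)/def2-SVP gives a barrier, counted from the separated molecules, that is 4.2 kcal/mol higher, in electronic energy in the gas phase. The third case exchanges both: with B3LYP-D3(BJ)/def2-SVP as the reference, ωB97X-D/def2-TZVP//B3LYP-D3(BJ)/def2-SVP gives a barrier, counted from the separated molecules, that is 6.4 kcal/mol higher, in electronic energy in the gas phase.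

Now the barriers themselves, in the same sequence, with the geometry's own level at the head. Level after level on the same structures (the saddle point and the minima on both sides, from B3LYP-D3(BJ)/def2-SVP), the barrier in electronic energy above the separated molecules in the gas phase reads 8.5 kcal/mol at B3LYP-D3(BJ)/def2-SVP, 10.7 kcal/mol at B3LYP-D3(BJ)/def2-TZVP, 12.7 kcal/mol at ωB97X-D/def2-SVP and 14.9 kcal/mol at ωB97X-D/def2-TZVP.

Now the reaction energies, in the same sequence of levels, for the whole step from the two molecules on the left to the cyclobutenone on the right. The geometry's own level opens with a reaction energy that comes to -63.5 kcal/mol in electronic energy between the separate, relaxed molecules of the two sides at B3LYP-D3(BJ)/def2-SVP in the gas phase. Exchanging the basis set alone brings a reaction energy that comes to -56.3 kcal/mol in electronic energy between the separate, relaxed molecules of the two sides at B3LYP-D3(BJ)/def2-TZVP//B3LYP-D3(BJ)/def2-SVP in the gas phase. Exchanging the density functional alone brings a reaction energy that comes to -67.7 kcal/mol in electronic energy between the separate, relaxed molecules of the two sides at ωB97X-D/def2-SVP//B3LYP-D3(BJ)/def2-SVP in the gas phase. Exchanging both brings a reaction energy that comes to -60.4 kcal/mol in electronic energy between the separate, relaxed molecules of the two sides at ωB97X-D/def2-TZVP//B3LYP-D3(BJ)/def2-SVP in the gas phase.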